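Notes to self on `O[C:9](O)=[CH2:5].C[C:7](C)=[CH2:8]>>C[C:7]1(C)[CH2:5][C:9](O)(O)[CH2:8]1`. What sits where, read off the drawings. In `O[C:9](O)=[CH2:5]` the carbon C9 carries two hydroxyl groups and is double-bonded to the methylene carbon C5. In `C[C:7](C)=[CH2:8]` the carbon C7 carries two methyl groups and is double-bonded to the methylene carbon C8. The product `C[C:7]1(C)[CH2:5][C:9](O)(O)[CH2:8]1` is a four-membered carbon ring. Two bonds are new: C7-C5 forms and C8-C9 forms. Each substituted carbon pairs with the methylene carbon of the other reactant. Inside each reactant, C7-C8 drops to a single bond and C9-C5 drops to a single bond. The four reacting atoms make up a ring of four at the saddle point.

What would one guess from the drawings alone? The forecaster reasoned that two alkenes closing to a four-membered ring in one step cannot get good overlap at both new bonds. It therefore expected an uneven transition state and a costly climb, which the polar substituents should ease somewhat. On the two new bonds, the forecaster argued from the centres that each partial bond would leave open. With C7-C5 made, the leftover character would sit on C9, and the forecaster thought that the lone pairs of two hydroxyl groups should stabilise it very effectively. With C8-C9 made, the leftover character would sit on C7, where only two methyl groups could help. The forecaster judged that two oxygen substituents outweigh two methyl groups, so it expected C7-C5 to be the tighter and further developed contact. It also held that C5 should be the electron-rich terminus and that C7 should take positive character best. C8-C9 was expected to stay clearly wider.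

Now the geometry of the saddle point. The calculation gives C7-C5 at 2.03 Å and C8-C9 at 2.22 Å at the transition state. For the contact between C7 and C5, the forecast of 2.05 Å for C7-C5 came out 0.02 Å too long, which counts as a hit. For the other contact, the forecast of 2.45 Å for C8-C9 came out 0.23 Å too long.

How far has each bond come? A note on definitions: the bond orders are of Wiberg's kind, in the IAO basis and the charges are IAO charges, at B3LYP-D3(BJ)/def2-SVP on the data set's geometries. On the two new bonds, C7-C5 stands at 46% of its change in bond order at the transition state, and C8-C9 stands at 27% of its change in bond order. By the same analysis the two forming bonds have made 36% of their change in bond order on average, and the calculation gives a synchronicity of 0.73 at the transition state. The blind forecast that C7-C5 would be further along than C8-C9 at the transition state has the numbers leaning in its favour: they put C7-C5 ahead, though not by enough on every measure for a firm call. The two former double bonds show a bond order of 1.13 for C7-C8 at the transition state and a bond order of 1.15 for C9-C5. Where does the charge sit in the ring of four? The calculation puts 0.55 e on C9 and -0.44 e on C5 on the dihydroxy side. On the dimethyl side it puts 0.18 e on C7 and -0.62 e on C8. As for which side the saddle point looks like, this is an early transition state.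

Only now the energies. Convention for these notes: energies are given in electronic energy at B3LYP-D3/TZVP in the gas phase, unless something else is named, and a barrier is counted from the separate reactants, each as the data set optimised it on its own. The energies are the RGD1 data set's own, at B3LYP-D3/TZVP; the set assigned the saddle point to this reaction with a trained classifier and reports no path followed from it at a DFT level; bond orders and charges are ours, at B3LYP-D3(BJ)/def2-SVP on the data set's geometries. The calculation gives a 53.5 kcal/mol barrier in electronic energy at B3LYP-D3/TZVP in the gas phase (above the separate reactants, each as the data set optimised it on its own). Against that number, the blind forecast of 40.0 kcal/mol for the barrier in electronic energy at B3LYP-D3/TZVP in the gas phase (above the separate reactants, each as the data set optimised it on its own) came out 13.5 kcal/mol too low. Comparing the two sides, the calculation gives a reaction energy of -23.9 kcal/mol in electronic energy at B3LYP-D3/TZVP in the gas phase (between the molecules of the two sides, each as the data set optimised it on its own). For the way back, opening the ring again, it gives a reverse barrier of 77.4 kcal/mol in electronic energy at B3LYP-D3/TZVP in the gas phase (above the product as the data set optimised it on its own).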